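What could the forecaster see, and what could it not? It saw the structures, the list of bonds that change, the level and the medium. It saw no number of the calculation. The reaction as drawn is `[CH2:5]=[CH2:2].N#[C:6][NH:8][C:7](N)=[O:3]>>[H]/[N:8]=[C:7](/N)[O:3][CH2:2][CH2:5][C:6]#N`. Of the two molecules, partner A is `N#[C:6][NH:8][C:7](N)=[O:3]`, which bears O3, C6, C7 and N8, and partner B is `[CH2:5]=[CH2:2]`, which bears C2 and C5.

What can anyone read off this drawing? C2 and C5 are the two ends of the carbon-carbon double bond. C6 is the cyano carbon and is joined to N8, and N8 is joined to C7, which carries an amino group and the carbonyl oxygen O3. Two bonds form, C5-C6 and C2-O3, and one breaks, N8-C6. C7-N8 rises to a double bond, while C7-O3 and C2-C5 each drop to a single bond. The reacting atoms C2, C5, C6, N8, C7 and O3 form a ring of six atoms at the transition state.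

From these structures the forecaster had to judge a cost, a position and two lengths. The forecaster reasoned that a transfer with no hydrogen in flight and a strong carbon-nitrogen bond to break would be costly. The forecaster judged that partner B would give little help to the transfer. It reasoned that the amino group on C7 would stabilise partner A and add to the barrier. The forecaster expected the overall change to be close to thermoneutral or mildly exothermic, and it concluded that the transition state should be central. The forecaster reasoned that the urea oxygen would be the more nucleophilic end. It expected C2-O3 to be the shorter of the two forming contacts and C5-C6 to be somewhat longer.

Is there a saddle point to speak of? The optimised structure has a single imaginary frequency of 586i cm-1. Does anything interrupt the way down from it on either side? The path runs in one stage.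

How long are the new contacts at that point? Computed, the new carbon-carbon bond has C5-C6 measuring 1.46 Å at the product end of the path and C5-C6 measuring 1.71 Å at the transition state. The forecast of 2.15 Å for C5-C6 is 0.44 Å longer than the calculated value. For the new carbon-oxygen bond the optimised geometries have C2-O3 measuring 1.41 Å at the product end of the path and C2-O3 measuring 1.90 Å at the transition state. The forecast of 1.95 Å for C2-O3 is 0.05 Å longer than the calculated value and counts as a hit. The guess that C2-O3 would be the shorter of the two forming contacts does not hold: C5-C6 is the shorter at the transition state. The bond that has to break needs checking as well, and its computed values are N8-C6 measuring 1.33 Å at the reactant end of the path and N8-C6 measuring 1.55 Å at the transition state.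

Now to the energies. The level is ωB97M-V/def2-TZVP//B3LYP-D3(BJ)/def2-SVP in the gas phase and the energies are given in electronic energy, unless something else is named; a barrier is counted from the separated molecules. What has to be paid to bend the two partners into that geometry? The electronic distortion energy of partner A at B3LYP-D3(BJ)/def2-SVP in the gas phase, 53.0 kcal/mol, is larger than that of partner B, 26.2 kcal/mol. Against that cost stands an electronic interaction energy of -19.4 kcal/mol between the two distorted partners at the transition state at B3LYP-D3(BJ)/def2-SVP in the gas phase. The 53.0 kcal/mol of electronic energy to distort partner A, the 26.2 kcal/mol of electronic energy to distort partner B and the electronic interaction energy of -19.4 kcal/mol between them add up to the barrier of 59.8 kcal/mol in electronic energy above the separated molecules at B3LYP-D3(BJ)/def2-SVP in the gas phase. The reference figure for this step is a barrier of 65.7 kcal/mol in electronic energy above the separated molecules at ωB97M-V/def2-TZVP//B3LYP-D3(BJ)/def2-SVP in the gas phase. The blind forecast of 42.0 kcal/mol for the barrier in electronic energy above the separated molecules at ωB97M-V/def2-TZVP//B3LYP-D3(BJ)/def2-SVP in the gas phase lies 23.7 kcal/mol under the calculated value.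

What remains is the look of the saddle point, and that needs a measure too: by bond order is meant the Wiberg bond order in the IAO basis, by charge the IAO charge, at B3LYP-D3(BJ)/def2-SVP. Which way has charge moved? Partner A has taken up 0.22 e of charge at the transition state, and partner B has given up 0.22 e of charge at the transition state. Atom C2 carries -0.28 e on C2 at the reactant end of the path and -0.10 e on C2 at the transition state. Atom O3 carries -0.50 e on O3 at the reactant end of the path and -0.43 e on O3 at the transition state.

How far has each bond come? C5-C6 stands at 67% of its change in bond order. C2-O3 stands at 48% of its change in bond order. N8-C6 stands at 35% of its change in bond order. At the transition state, C5-C6 is further along than N8-C6. On average the three forming and breaking bonds stand at 50% of their change in bond order at the transition state. The blind forecast that the transition state would be central holds: the transition state is central.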